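You have in front of you what the forecaster had: the structures, the bonds that change, the level, the medium and the question asked. What it could not see was any number of the calculation. Here is the step: `Fc1cccc([CH:6]=[CH2:7])c1.FC(F)(F)[C:4](=[O:1])[O:5][OH:10]>>Fc1cccc([C@@H:6]2[CH2:7][O:10]2)c1.FC(F)(F)[C:4]([OH:1])=[O:5]`. As drawn, from left to right, this step is an epoxidation of an alkene by a peracid (the Prilezhaev reaction). Partner A is `[CH2:7]=[CH:6]c1cccc(F)c1`, which bears C6 and C7, and partner B is `[O:1]=[C:4]([O:5][OH:10])C(F)(F)F`, which bears O1, C4, O5, H10 and O10.

Read the drawing with me. C6 carries the benzene ring with its meta fluorine, and C7 is the methylene end of the double bond. O10 is the outer peroxide oxygen and carries H10. O5 links O10 to C4, and C4 bears O1 and the trifluoromethyl group. One product has a three-membered ring containing one oxygen. Three bonds form, C7-O10, C6-O10 and H10-O1, and two break, O10-H10 and O10-O5. C7-C6 drops to a single bond, O5-C4 rises to a double bond and C4-O1 drops to a single bond.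

What would you conclude from that alone? The forecaster reasoned that the trifluoromethyl group would make O10 a much better electrophile and the departing carboxylate a much better leaving group. The forecaster thought that the ring on C6 would raise the nucleophilicity of the double bond and that the meta fluorine would trim this effect. The forecaster concluded that the barrier above the complex of the two partners should be low. The forecaster expected an early transition state because the step should release much energy and the oxidant should be highly activated. It reasoned that H10 would still be essentially bonded to O10 and that H10-O1 would be a little shorter than the contact already present in partner B. It judged that O10-O5 would have begun to stretch and would be far from broken.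

Now open the calculation. What kind of path is it? The path has a single stage, and its saddle point has a single imaginary frequency of 409i cm-1.

Start with the peroxide link. The path opens with O10-O5 at 1.43 Å at the reactant end of the path and comes to O10-O5 at 1.79 Å at the transition state. The forecast of 1.86 Å for O10-O5 was 0.07 Å too long, which counts as a hit.

What about H10? The optimised structures have O10-H10 at 0.99 Å at the reactant end of the path and O10-H10 at 1.00 Å at the transition state. Across to O1, the saddle point has H10-O1 at 1.77 Å. The forecast of 1.70 Å for H10-O1 was 0.07 Å too short, which counts as a hit.

And the two contacts to the alkene carbons? C7-O10 at the transition state, 1.98 Å, is shorter than C6-O10, 2.38 Å.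

How far has each bond come? You need a scale for that: the bond orders are of Wiberg's kind, in the IAO basis and the charges are IAO charges, at B3LYP-D3(BJ)/def2-SVP. Around C4 the computed structure has a bond order of 1.31 for O5-C4 at the transition state and a bond order of 1.65 for C4-O1. Now follow O5, which opens with a charge of -0.13 e on O5 at the reactant end of the path and comes to a charge of -0.30 e on O5 at the transition state. For O10 the pair is a charge of -0.31 e on O10 at the reactant end of the path and a charge of -0.36 e on O10 at the transition state.

Take the bonds that form and break one at a time. O10-O5 has made 45% of its change in bond order, and C7-O10 has made 37% of its change in bond order. C6-O10 has made 18% of its change in bond order, while H10-O1 has made 8% of its change in bond order. O10-H10 has made 5% of its change in bond order. The several forming and breaking bonds have made 23% of their change in bond order on average. The blind forecast that the transition state would be early holds: the transition state is early.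

Turn now to the energies: here the level is ωB97M-V/def2-TZVP//B3LYP-D3(BJ)/def2-SVP in the gas phase, energies are told in electronic energy and a barrier is measured from the complex of the two partners, save where something else is named. How much does the whole step release? The calculation assigns it a -57.0 kcal/mol reaction energy between the minima at the two ends of the path, in electronic energy at ωB97M-V/def2-TZVP//B3LYP-D3(BJ)/def2-SVP in the gas phase.

How does the climb from the separated molecules break down? The 2.0 kcal/mol of electronic energy to distort partner A, the 22.1 kcal/mol of electronic energy to distort partner B and the electronic interaction energy of -16.8 kcal/mol between them add up to the barrier of 7.3 kcal/mol in electronic energy above the separated molecules at B3LYP-D3(BJ)/def2-SVP in the gas phase.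

And the height above the complex? The computed path has a barrier of 25.8 kcal/mol above the complex of the two partners, in electronic energy at ωB97M-V/def2-TZVP//B3LYP-D3(BJ)/def2-SVP in the gas phase. The blind forecast of 11.0 kcal/mol for the barrier in electronic energy above the complex of the two partners at ωB97M-V/def2-TZVP//B3LYP-D3(BJ)/def2-SVP in the gas phase was 14.8 kcal/mol too low.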